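`C[Si](C)(C)[c:4]1[cH:8][cH:5]oc(=O)[cH:6]1.FC(F)[C:1]#[CH:9]>>C[Si](C)(C)[C:4]1=[CH:8][C@H:5]2OC(=O)[C@@H:6]1[C:1](C(F)F)=[CH:9]2`

`C[Si](C)(C)[c:4]1[cH:8][cH:5]oc(=O)[cH:6]1.Br[C:1]#[CH:9]>>C[Si](C)(C)[C:4]1=[CH:8][C@H:5]2OC(=O)[C@@H:6]1[C:1](Br)=[CH:9]2`

The two reactions drawn here belong to one class: read from left to right, each is a Diels-Alder reaction of a 2-pyrone with an alkyne.

The difluoromethyl member and the bromo member start from the same pyrone: a six-membered ring with one oxygen, a carbonyl carbon next to that oxygen, and a trimethylsilyl group on C4. Going round the ring from the oxygen, we meet C5, C8, C4 and C6, and C6 closes the ring at the carbonyl carbon. C5 and C6 are the two ends of the diene, so the silyl group stands next to one reacting atom, C6, and two atoms away from the other, C5. The partner in each case is a terminal alkyne, with C1 triple-bonded to C9 and a hydrogen on C9. Two bonds form in both reactions: C6-C1 and C5-C9. No bond breaks as drawn. C4-C8 rises to a double bond, C6-C4 and C8-C5 drop to single bonds, and C1-C9 goes from a triple bond to a double bond. The one group that changes sits on C1, an atom that gains a bond: the difluoromethyl member carries a difluoromethyl group there, the bromo member a bromine atom. Each product is a bridged bicyclic lactone with C5 and C6 as bridgeheads. Three two-atom bridges join them: C8 and C4, C9 and C1, and the ring oxygen with the carbonyl carbon.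

Both members' barriers are counted from the separated molecules; no lower barrier is named where the two lie within 1.0 kcal/mol; the energies in both media rest on the geometries optimised in the gas phase; the barriers are told in electronic energy, all of them at B3LYP-D3(BJ)/def2-SVP.

In the gas phase the barrier is 12.4 kcal/mol for the difluoromethyl member and 17.2 kcal/mol for the bromo member: the two lie 4.8 kcal/mol apart, and the difluoromethyl member has the lower barrier.

In a conductor-like polarizable continuum model of toluene, the difluoromethyl member has a barrier of 13.3 kcal/mol and the bromo member one of 17.6 kcal/mol; the gap is 4.3 kcal/mol, and the lower barrier is the difluoromethyl member's.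

From the gas phase to the conductor-like model of toluene the difluoromethyl member's barrier moves by +0.9 kcal/mol and the bromo member's by +0.4 kcal/mol; taken as the bromo member's barrier less the difluoromethyl member's, the gap is +4.8 kcal/mol in the gas phase and +4.3 kcal/mol in the conductor-like model of toluene, a move of 0.5 kcal/mol.

For the 533 pairs counted in this class, which 315 reactions make up, the median size of a barrier's move is 0.7 kcal/mol, that of a gap's move 0.2 kcal/mol; 0.5 kcal/mol or less holds for eight of ten gaps; the order that is called in the gas phase, in 344 pairs, stands in the conductor-like model of toluene in 320, is turned round in none and is too close to call in 24; the count holds this pair too.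

Where a further pair of the class comes in, the gap in the conductor-like model of toluene is estimated as the gap in the gas phase, plus or minus 0.5 kcal/mol in eight cases of ten; against a gap's 0.2 kcal/mol, a barrier's own median move is 0.7 kcal/mol: twice as much or more; how true the continuum model is lies outside these numbers.

For this pair the gap's move is 0.5 kcal/mol: within the 0.5 kcal/mol of eight in ten; and the order stands: the lower barrier is the difluoromethyl member's in the gas phase and in the conductor-like model of toluene.

How often such an estimate holds was counted on some computed cases of the class; for further cases it may hold less often.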